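`FC(F)(F)[C:7]#[N+:2][O-:8].C/[CH:4]=[N:3]/c1ccc(Cl)cc1`

Two bonds have to be made, C7-N3 and O8-C4, and you can find both atom pairs in the reaction as drawn: `FC(F)(F)[C:7]#[N+:2][O-:8].C/[CH:4]=[N:3]/c1ccc(Cl)cc1>>C[C@@H:4]1[O:8][N:2]=[C:7](C(F)(F)F)[N:3]1c1ccc(Cl)cc1`. The step drawn here, read from left to right, is a 1,3-dipolar cycloaddition of a nitrile oxide to an imine.

What stands on the left? One molecule is `[O-:8][N+:2]#[C:7]C(F)(F)F`, a nitrile oxide with the chain C7, N2, O8. Its C7 carries a trifluoromethyl group and a triple bond to N2, N2 bears a formal positive charge, and O8, singly bonded to N2, bears a formal negative charge. The other molecule is `C/[CH:4]=[N:3]/c1ccc(Cl)cc1`, an imine. Its C4 carries a methyl group and one hydrogen and is double-bonded to N3, and N3 carries a phenyl ring with a chlorine para to the nitrogen.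

And on the right? You find one molecule, `C[C@@H:4]1[O:8][N:2]=[C:7](C(F)(F)F)[N:3]1c1ccc(Cl)cc1`, built on a five-membered ring of two carbons, two nitrogens and one oxygen. Which atom has found which partner? C7 of the nitrile oxide is bonded to N3, the imine nitrogen, and O8 is bonded to C4, the imine carbon.

Which bonds are gone? None outright. C7-N2, triple on the left, stands as a double bond on the right, and N3-C4 drops to a single bond. The formal charges on N2 and O8 are absent from the product. In the ring, C7 keeps its trifluoromethyl group and N3 keeps its chlorophenyl group. C4 now holds four different groups, methyl, hydrogen, O8 and N3, and the product is drawn as one configuration at that centre.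

All energies are electronic energies in the gas phase; the two levels differ in how the energy is computed, not in the structures: the geometries are those of B3LYP-D3(BJ)/def2-SVP; each reaction energy is taken between the separate, relaxed molecules of the two sides. For this step the calculation gives a reaction energy of -42.7 kcal/mol at B3LYP-D3(BJ)/def2-SVP and of -46.8 kcal/mol at ωB97M-V/def2-TZVP, a shift of -4.1 kcal/mol. Within the class, over 74 counted steps, the median shift is -4.7 kcal/mol, with eight of ten between -6.1 kcal/mol and -3.9 kcal/mol; among those counted, this step lies inside that span. With a further step of this class in hand, the class's rule gives that step's reaction energy at ωB97M-V/def2-TZVP as the one at B3LYP-D3(BJ)/def2-SVP less 4.7 kcal/mol, give or take 1.4 kcal/mol (how far that span reaches from its median); it is the shift's spread that the margin measures: how near either level comes to the true value is another matter. Worked on this step, -42.7 kcal/mol less 4.7 kcal/mol makes -47.4 kcal/mol; the calculation at ωB97M-V/def2-TZVP has -46.8 kcal/mol; the two values lie 0.6 kcal/mol apart, inside the margin.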